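`O=[C:6]=[CH:9]Br.Fc1cc(F)cc([CH:5]=[O:3])c1>>O=[C:6]1[C@@H:9](Br)[C@@H:5](c2cc(F)cc(F)c2)[O:3]1`

`O=[C:6]=[CH:9]F.Fc1cc(F)cc([CH:5]=[O:3])c1>>O=[C:6]1[C@H:9](F)[C@H:5](c2cc(F)cc(F)c2)[O:3]1`

The two reactions shown share their class: either one, taken from left to right as drawn, is a [2+2] cycloaddition of a ketene with a carbonyl compound to a beta-lactone.

The single change between the two reactions is the atom on C9 of the ketene: bromine in the bromo member, fluorine in the fluoro member. In each reaction the left-hand side holds two molecules. One is that ketene, in which C9 also carries one hydrogen and is double-bonded to C6. The other is an aromatic aldehyde, the same in both members, whose formyl carbon C5 is double-bonded to O3 and whose aromatic ring carries two fluorine atoms. The right-hand side of each reaction holds one molecule, a beta-lactone built on a four-membered ring. Two bonds are new there: C9-C5 and C6-O3. C9-C6 drops to a single bond, and C5-O3 drops to a single bond. No link between the labelled atoms is gone, and the ring runs from C9 to C6, on to O3 and C5, and back to C9. The changed halogen sits on C9 on the left-hand side, directly on an atom whose bonds change. On the right-hand side it sits on that same atom, now a ring carbon joined to both C6 and C5.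

A reaction energy is, for both members, the difference between the separate, relaxed molecules of the two sides, left-hand side subtracted from right-hand side; at neither level is a structure relaxed again: reactants and products stand as optimised at B3LYP-D3(BJ)/def2-SVP; reaction energies are ranked with their signs, the more negative being the lower, and not ranked at 1.0 kcal/mol or less apart; neither the kind of energy nor the medium changes: each number is an electronic reaction energy in the gas phase. The bromo member has a reaction energy of -31.6 kcal/mol at B3LYP-D3(BJ)/def2-SVP, the fluoro member one of -39.9 kcal/mol; the fluoro member's reaction energy is the lower of the two, by 8.3 kcal/mol. Taken at ωB97M-V/def2-TZVP, the reaction energy is -33.4 kcal/mol in the bromo member's case and -41.6 kcal/mol in the fluoro member's; the two differ by 8.2 kcal/mol, with the fluoro member the lower. On paper, the fluoro member's reaction forwards and the bromo member's backwards add up to an exchange, whose energy is the fluoro member's reaction energy less the bromo member's. The bromo member's reaction energy shifts by -1.8 kcal/mol between B3LYP-D3(BJ)/def2-SVP and ωB97M-V/def2-TZVP; the fluoro member's shifts by -1.7 kcal/mol; with its sign, the difference is -8.3 kcal/mol before and -8.2 kcal/mol after the change, 0.1 kcal/mol apart. For this class the count runs over 461 pairs, which draw on 357 reactions: this change of level shifts a reaction energy by 0.8 kcal/mol and the difference within a pair by 0.4 kcal/mol, median sizes; in eight pairs out of ten the difference changes by at most 0.9 kcal/mol; ranking is possible at B3LYP-D3(BJ)/def2-SVP for 393 pairs: at ωB97M-V/def2-TZVP the ranking comes out the same in 382, opposite in none, too close to call in 11; this pair is part of that count. Looking ahead to the next pair of this class, take the difference at ωB97M-V/def2-TZVP to be its value at B3LYP-D3(BJ)/def2-SVP: within 0.9 kcal/mol of that value eight times out of ten; in 382 of the 393 ranked pairs the lower member stays the same; single reaction energies are shifted at least twice as much, 0.8 kcal/mol against 0.4 kcal/mol in the median; the 0.9 kcal/mol reflects how the differences scatter, not how accurate either level is. The rule, applied to this pair, misses by 0.1 kcal/mol, within the 0.9 kcal/mol allowed; the fluoro member stays the lower member, at B3LYP-D3(BJ)/def2-SVP and at ωB97M-V/def2-TZVP.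

How often such an estimate holds was counted on some computed cases of the class; for further cases it may hold less often.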